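This case begins at the reactant end of the path, with a ring that is still whole. The reaction as drawn is `C[C@H:8]1[CH:5]=[C:3](c2ccc(F)cc2)[CH2:7][C:6](=O)[O:1]1>>C/[CH:8]=[CH:5]\[C:3](c1ccc(F)cc1)=[CH2:7].O=[C:6]=[O:1]`. The reactant `C[C@H:8]1[CH:5]=[C:3](c2ccc(F)cc2)[CH2:7][C:6](=O)[O:1]1` is a six-membered ring of five carbons and one oxygen. C8 carries the methyl group, is the only stereocentre drawn, and is bonded to O1 and to C5. C5 is double-bonded to C3, which bears the fluorophenyl group and is joined to the methylene carbon C7. C7 is bonded to the carbonyl carbon C6, and C6 closes the ring through O1, so the ring holds an ester group.

The step drawn here, read from left to right, is a retro-hetero-Diels-Alder loss of carbon dioxide from a 3,6-dihydro-2-pyranone to a diene.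

Two bonds break in the drawing, C7-C6 and C8-O1. The products are the diene `[CH2:7]=[C:3](/[CH:5]=[CH:8]\C)c1ccc(F)cc1` and carbon dioxide `O=[C:6]=[O:1]`. C6 leaves the ring with O1 and its carbonyl oxygen, and the four carbons C8, C5, C3 and C7 stay joined as a chain. In that chain C7-C3 rises to a double bond, C5-C8 rises to a double bond, and C3-C5 drops to a single bond. O1-C6 rises to a double bond in carbon dioxide. The fluorophenyl group stays on C3 and the methyl group stays on C8. The drawing alone leaves open the height of the path and the sequence of the two bond changes; those answers come from the calculated path.

For those energies, the level is B3LYP-D3(BJ)/def2-SVP in the gas phase and the energies are given in electronic energy, unless something else is named; a barrier is counted from the minimum at the reactant end of the path. Bond orders are Wiberg bond orders in the IAO basis. Two distances carry the account, C8-O1 and C7-C6. At 1% of the stretch of the path in which the bonds change the electronic energy at B3LYP-D3(BJ)/def2-SVP in the gas phase is 11.4 kcal/mol above the minimum at the reactant end of the path, with C7-C6 at 1.52 Å (bond order 0.94), C8-O1 at 1.60 Å (0.83).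

Where does the transition state lie on this path? The transition state lies at 54% of the stretch of the path in which the bonds change. Judged by how far the bond changes have come, the transition state is central. How high is it? The calculation gives a barrier in electronic energy above the minimum at the reactant end of the path at B3LYP-D3(BJ)/def2-SVP in the gas phase that comes to 41.9 kcal/mol, alongside a barrier in electronic energy above the minimum at the reactant end of the path at ωB97M-V/def2-TZVP//B3LYP-D3(BJ)/def2-SVP in the gas phase that comes to 48.4 kcal/mol. The path has a single stage.

Do C8-O1 and C7-C6 change together or one after the other? Along the path C8-O1 changes before C7-C6. How far apart do the two bonds stand in that sequence? C8-O1 reaches half of its change at 38% of the stretch of the path in which the bonds change, and C7-C6 reaches half of its change at 64% of that stretch. Which of the two has come further at the transition state? C8-O1 is further along than C7-C6 at the transition state.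

The same two bonds, C7-C6 and C8-O1, are the ones to read again. At 75% of the stretch of the path in which the bonds change the electronic energy at B3LYP-D3(BJ)/def2-SVP in the gas phase is 35.6 kcal/mol above the minimum at the reactant end of the path, with C7-C6 at 2.00 Å (bond order 0.32), C8-O1 at 2.45 Å (0.06). At 75% of that stretch the path is not yet at its end: the energy there lies 34.6 kcal/mol above the minimum at the product end of the path. Computed for this step is a reaction energy of 1.0 kcal/mol in electronic energy between the minima at the two ends of the path at B3LYP-D3(BJ)/def2-SVP in the gas phase.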